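Which groups sit on or next to the reacting atoms? Start from the drawing of the step, which is all you need for now: `N#C[C:7]1=[C:2](c2ccc(Cl)cc2)[C@H:4]2O[C@@H:5]1[CH:6]=[CH:1]2>>N#C[C:7]#[C:2]c1ccc(Cl)cc1.o1[cH:4][cH:1][cH:6][cH:5]1`. The step drawn here, read from left to right, is a retro-Diels-Alder loss of an alkyne from a 7-oxanorbornadiene to a furan.

On the left you have one molecule, `N#C[C:7]1=[C:2](c2ccc(Cl)cc2)[C@@H:4]2[CH:1]=[CH:6][C@H:5]1O2`, a bicycle with two bridgehead carbons, C4 and C5. What do they carry? Each has one hydrogen, and the ring oxygen bridges the two. Now look next door. What sits on C2? The para-chlorophenyl group. And on C7? The cyano group. A double bond joins C2 and C7, and these two carbons form one link between the bridgeheads, with C2 bonded to C4 and C7 bonded to C5. The other link consists of C1 and C6, two carbons that carry one hydrogen each and share a double bond, with C1 bonded to C4 and C6 bonded to C5.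

On the right you have two molecules. The first, `N#C[C:7]#[C:2]c1ccc(Cl)cc1`, is an alkyne whose two ends are C7 and C2, still bearing the cyano group and the para-chlorophenyl group. The second, `c1ccoc1`, is furan, a five-membered ring of four carbons and one oxygen.

Which bonds are gone? C4-C2 breaks, and C5-C7 breaks. Which bonds are new? No two atoms that stand apart on the left become bonded on the right. What you find instead is a change among existing bonds: C7-C2 rises to a triple bond, C4-C1 and C6-C5 each rise to a double bond, and C1-C6 drops to a single bond.

All energies are electronic energies in the gas phase; both levels are run on one set of geometries, from B3LYP-D3(BJ)/def2-SVP; reaction energies are differences between the separate, relaxed molecules of the two sides. At M06-2X/def2-TZVP this step's reaction energy is 12.5 kcal/mol; at ωB97M-V/def2-TZVP it is 17.8 kcal/mol; the shift is +5.3 kcal/mol. Among the 242 steps counted for this class, the median shift is +4.5 kcal/mol, with eight of ten between +3.7 kcal/mol and +5.5 kcal/mol; among those counted, this step lies inside that span. For a further step of this class, add 4.5 kcal/mol to its reaction energy at M06-2X/def2-TZVP to estimate the one at ωB97M-V/def2-TZVP, with a margin of 1.0 kcal/mol (how far the span above reaches from its median); the margin tells how well the one level can stand in for the other in this class, not how accurate either is. Applied to this step, the rule turns 12.5 kcal/mol into 17.0 kcal/mol (plus 4.5 kcal/mol); at ωB97M-V/def2-TZVP the calculation gives 17.8 kcal/mol; 0.8 kcal/mol apart, inside the margin.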